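`CC(=O)[CH:5]=[N+:7]=[N-:6].CCC[C:8]#[C:1]C`

Exam question: for the step below, what barrier does each level of theory give, and by how much does each differ from the level at which the structures were optimised?

The diazo carbon C5 carries a hydrogen and an acetyl group and is bonded to N7, which in turn is bonded to the terminal nitrogen N6. In the alkyne, C8 carries a propyl group and C1 a methyl group. The reaction as drawn is `CC(=O)[CH:5]=[N+:7]=[N-:6].CCC[C:8]#[C:1]C>>CCC[C:8]1=[C:1](C)[N:6]=[N:7][C@@H:5]1C(C)=O`.

As drawn, from left to right, this step is a 1,3-dipolar cycloaddition of a diazo compound to an alkyne.

Two bonds form, C5-C8 and N6-C1, so the carbon with the acetyl group meets the carbon with the propyl group, and the terminal nitrogen meets the carbon with the methyl group. C5-N7 drops to a single bond. C8-C1, a triple bond in the alkyne, is drawn as a double bond in the product. At the saddle point the reacting atoms form a ring of five atoms, and the carbonyl group on C5 is s-trans.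

The saddle point and the minima on both sides were optimised at B3LYP-D3(BJ)/def2-SVP, and every other level is a single point on those geometries. How high is the barrier at the level of the geometries? What does each single point give? How far does each stand from the level of the geometries?

For what comes now, unless the sentence names something else, read every energy as electronic energy at B3LYP-D3(BJ)/def2-SVP in the gas phase and every barrier as measured from the separated molecules. The level of the geometries itself gives a 15.3 kcal/mol barrier at B3LYP-D3(BJ)/def2-SVP in the gas phase, in electronic energy, above the separated molecules. The first single point assigns the saddle point a 23.6 kcal/mol barrier at B3LYP/6-31G(d)//B3LYP-D3(BJ)/def2-SVP in the gas phase, in electronic energy, above the separated molecules. The second single point shows a 13.8 kcal/mol barrier at B3LYP-D3(BJ)/6-31G(d)//B3LYP-D3(BJ)/def2-SVP in the gas phase, in electronic energy, above the separated molecules. The third single point keeps the basis set of the geometries and shows an 18.7 kcal/mol barrier at ωB97X-D/def2-SVP//B3LYP-D3(BJ)/def2-SVP in the gas phase, in electronic energy, above the separated molecules. The fourth single point gives a 22.2 kcal/mol barrier at M06-2X/def2-TZVP//B3LYP-D3(BJ)/def2-SVP in the gas phase, in electronic energy, above the separated molecules.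

Now the reaction energies, in the same order of levels. The level of the geometries gives a -47.2 kcal/mol reaction energy at B3LYP-D3(BJ)/def2-SVP in the gas phase, in electronic energy, between the separate, relaxed molecules of the two sides. The first single point gives a -41.1 kcal/mol reaction energy at B3LYP/6-31G(d)//B3LYP-D3(BJ)/def2-SVP in the gas phase, in electronic energy, between the separate, relaxed molecules of the two sides. The second shows a -50.0 kcal/mol reaction energy at B3LYP-D3(BJ)/6-31G(d)//B3LYP-D3(BJ)/def2-SVP in the gas phase, in electronic energy, between the separate, relaxed molecules of the two sides. The third shows a -54.0 kcal/mol reaction energy at ωB97X-D/def2-SVP//B3LYP-D3(BJ)/def2-SVP in the gas phase, in electronic energy, between the separate, relaxed molecules of the two sides. The fourth comes to a -43.8 kcal/mol reaction energy at M06-2X/def2-TZVP//B3LYP-D3(BJ)/def2-SVP in the gas phase, in electronic energy, between the separate, relaxed molecules of the two sides.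

What remains is the second half of the question, the shift of each barrier against the level of the geometries, again in the same order of levels.

Going from B3LYP-D3(BJ)/def2-SVP to B3LYP/6-31G(d)//B3LYP-D3(BJ)/def2-SVP, in electronic energy in the gas phase, raises the barrier, counted from the separated molecules, by 8.3 kcal/mol. For the second single point, going from B3LYP-D3(BJ)/def2-SVP to B3LYP-D3(BJ)/6-31G(d)//B3LYP-D3(BJ)/def2-SVP, in electronic energy in the gas phase, lowers the barrier, counted from the separated molecules, by 1.5 kcal/mol. For the third, going from B3LYP-D3(BJ)/def2-SVP to ωB97X-D/def2-SVP//B3LYP-D3(BJ)/def2-SVP, in electronic energy in the gas phase, raises the barrier, counted from the separated molecules, by 3.4 kcal/mol. For the fourth, going from B3LYP-D3(BJ)/def2-SVP to M06-2X/def2-TZVP//B3LYP-D3(BJ)/def2-SVP, in electronic energy in the gas phase, raises the barrier, counted from the separated molecules, by 6.9 kcal/mol.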